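The methyl member: `C/[CH:8]=[N+:7](/C)[O-:2].C[C:4]([N+](=O)[O-])=[CH2:1]>>C[C@@H:8]1[N:7](C)[O:2][CH2:1][C@@:4]1(C)[N+](=O)[O-]`. The acetyl member: `CC(=O)/[CH:8]=[N+:7](/C)[O-:2].C[C:4]([N+](=O)[O-])=[CH2:1]>>CC(=O)[C@@H:8]1[N:7](C)[O:2][CH2:1][C@@:4]1(C)[N+](=O)[O-]`. Taken from left to right as drawn, the one reaction is a 1,3-dipolar cycloaddition of a nitrone to an alkene and so is the other.

The same alkene stands on the left-hand side of both reactions: C1 is its methylene end, and C4 carries a methyl group and the nitro group. Its partner on that side is a nitrone in both members, with a double bond between C8 and N7, a methyl group on N7, and O2 bonded to N7. N7 has a formal positive charge and O2 a formal negative charge. The right-hand side of each reaction is one molecule, built on a five-membered ring of C8, N7, O2, C1 and C4. Two bonds form: C8-C4 joins the nitrone carbon to the alkene carbon that bears the nitro group, and O2-C1 joins the nitrone oxygen to the methylene end. C8-N7 drops to a single bond, and C4-C1 drops to a single bond. The formal charges on N7 and O2 are gone.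

The one change between the members is the group on C8: a methyl group in the methyl member, an acetyl group, bonded through its carbonyl carbon, in the acetyl member. On both sides of each reaction that group sits directly on C8, an atom whose bonds change.

Which member has the lower, that is the more negative, reaction energy is said only for differences above 1.0 kcal/mol; either member's reaction energy is a difference between the separate, relaxed molecules of the two sides: right-hand side less left-hand side; neither the kind of energy nor the level changes: each number is an electronic reaction energy at B3LYP-D3(BJ)/def2-SVP; in the solvent model no structure is relaxed again: reactants and products stand as optimised in the gas phase. The reaction energies in the gas phase are -26.4 kcal/mol (the methyl member) and -24.5 kcal/mol (the acetyl member), so that the methyl member lies 1.9 kcal/mol lower. In a conductor-like polarizable continuum model of acetonitrile the methyl member shows a reaction energy of -21.7 kcal/mol, the acetyl member one of -20.2 kcal/mol; the methyl member's reaction energy is the lower of the two, by 1.5 kcal/mol. On paper, the acetyl member's reaction forwards and the methyl member's backwards add up to an exchange, whose energy is the acetyl member's reaction energy less the methyl member's. As the medium changes, the methyl member's reaction energy shifts by +4.7 kcal/mol, the acetyl member's by +4.3 kcal/mol; the difference between the two changes by 0.4 kcal/mol, from +1.9 kcal/mol to +1.5 kcal/mol. For this class the count runs over 286 pairs, which draw on 353 reactions: a pair's difference changes by a median of 0.7 kcal/mol, against 3.9 kcal/mol for a reaction energy alone, both as sizes; in eight pairs out of ten the change is 1.4 kcal/mol or less; a lower member can be named in the gas phase in 195 pairs: in the conductor-like model of acetonitrile the same member is lower in 161, the other in none, and the call is too close in 34; this pair was itself counted. If a further pair from the class is to be judged, take the difference in the conductor-like model of acetonitrile to be its value in the gas phase: within 1.4 kcal/mol of that value eight times out of ten; the lower member stays the lower in 161 of 195 pairs that can be ranked; one reaction energy alone shifts by 3.9 kcal/mol in the median, at least double the 0.7 kcal/mol of a difference; the accuracy of the continuum model is not what these counts test. Held against that rule, this pair's difference changes by 0.4 kcal/mol, within the rule's 1.4 kcal/mol; in the gas phase as in the conductor-like model of acetonitrile, the lower reaction energy belongs to the methyl member.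

How often such an estimate holds was counted on some computed cases of the class; for further cases it may hold less often.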